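Two reactions stand side by side, and the drawings carry most of what is needed. The first is `c1ccc([CH:4]=[N+:2]=[N-:5])cc1.C1CC1[C:6]#[CH:9]>>c1ccc([C@H:4]2[N:2]=[N:5][CH:9]=[C:6]2C2CC2)cc1`. The second is `CN(C)C(=O)[CH:4]=[N+:2]=[N-:5].C1CC1[C:6]#[CH:9]>>CN(C)C(=O)[C@H:4]1[N:2]=[N:5][CH:9]=[C:6]1C1CC1`. In both, the cyclopropyl alkyne `[CH:9]#[C:6]C1CC1` is the partner, with its cyclopropyl group on C6 and a hydrogen on C9.

What differs is the group on C4. In the phenyl member C4 carries a benzene ring; in the dimethylcarbamoyl member it carries a carbonyl carbon bonded to a dimethylamino group. C4 is itself a reacting atom: C4-C6 forms at this carbon. N5-C9 forms in the same step at the other end of the chain, and C4, N2, N5, C9 and C6 end up in one ring. The change therefore sits directly on an atom that gains a bond.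

That leaves some open questions. What does the exchange on C4 do to the barrier? What happens at C4-C6, the bond on the changed atom, and what happens at N5-C9? Where does each reaction end?

The barrier comes first, and it needs a convention. Unless something else is named, an energy here is an electronic energy at ωB97M-V/def2-TZVP on geometries from B3LYP-D3(BJ)/def2-SVP in the gas phase and a barrier is counted from the separated molecules. With the group on C4 exchanged, from the phenyl member to the dimethylcarbamoyl member the barrier in electronic energy above the separated molecules at ωB97M-V/def2-TZVP//B3LYP-D3(BJ)/def2-SVP in the gas phase goes up by 3.8 kcal/mol, from 16.7 kcal/mol to 20.5 kcal/mol.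

Next come the saddle points of the two members, and with them the bonds. Bond orders are Wiberg bond orders in the IAO basis, at B3LYP-D3(BJ)/def2-SVP. Where on the path does each saddle point stand? The transition state is early in both members.

The bond to look at now is C4-C6, at the atom that carries the change; then comes N5-C9, at the other end of the chain. How far has each come in the phenyl member and in the dimethylcarbamoyl member, and how evenly do the two change? The two members are about the same in the mean share of their change in bond order that the two forming bonds have made, the share of its change in bond order that C4-C6 has made, the share of its change in bond order that N5-C9 has made and the synchronicity, all at the transition state.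

Where does each step end? Both products hold the same ring, and each keeps its own group on C4. In the calculation, the reaction energy in electronic energy between the separate, relaxed molecules of the two sides at ωB97M-V/def2-TZVP//B3LYP-D3(BJ)/def2-SVP in the gas phase for the phenyl member, -52.9 kcal/mol, is lower than that for the dimethylcarbamoyl member, -50.5 kcal/mol.

One question remains: how far does the effect on the barrier hang on the method? The barrier in electronic energy above the separated molecules at B3LYP-D3(BJ)/def2-SVP in the gas phase for the phenyl member, 13.3 kcal/mol, is lower than that for the dimethylcarbamoyl member, 15.5 kcal/mol.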